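How high is the barrier for the step `[H]/[N:6]=[N:1]\[N:4]=[CH:5]/[CH2:2][CH3:9]>>[H]/[N:6]=[N+:1](\[N:4]=[CH:5]/[CH2-:2])[CH3:9]`, and how much does that number differ from one level of theory to another?

Start with the bonds, because the rest hangs on them. C9-N1 forms and C2-C9 breaks: one bond made, one bond lost. Read the chain of the reactant from its hydrogen end. N6 carries the hydrogen and is double-bonded to N1, N1 is joined to N4, N4 is double-bonded to C5, C5 is joined to C2, and C2 holds the methyl carbon C9. Now read the product. C9 has left C2 and sits on N1, with C5 and N4 lying between those two atoms along the chain. N1 carries a positive formal charge and C2 a negative one, so a neutral molecule has become one with separated charges. Both drawn structures are open chains.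

Between them stands a saddle point, located together with the minima on both sides at B3LYP-D3(BJ)/def2-SVP. There, five of the six labelled atoms form a ring, and a bond that changes only in its computed order, N6-N1, lies outside it. Every other level in this answer is a single point on those same optimised structures.

That leaves three questions. How high is the saddle point at the level of the optimisation? What does each of the other levels give for it? And what becomes of the energy between the two ends of the path?

Let me fix the convention for the energies: the level is B3LYP-D3(BJ)/def2-SVP in the gas phase and the energies are given in electronic energy, unless something else is named; a barrier is counted from the minimum at the reactant end of the path. For the methyl transfer, the optimisation level itself comes to a 65.0 kcal/mol barrier in electronic energy above the minimum at the reactant end of the path at B3LYP-D3(BJ)/def2-SVP in the gas phase. Now take the single points one at a time. The first of them gives a 66.9 kcal/mol barrier in electronic energy above the minimum at the reactant end of the path at B3LYP/def2-SVP//B3LYP-D3(BJ)/def2-SVP in the gas phase. The next entry for this saddle point is a 73.3 kcal/mol barrier in electronic energy above the minimum at the reactant end of the path at M06-2X/def2-TZVP//B3LYP-D3(BJ)/def2-SVP in the gas phase. The remaining one brings a 74.9 kcal/mol barrier in electronic energy above the minimum at the reactant end of the path at ωB97M-V/def2-TZVP//B3LYP-D3(BJ)/def2-SVP in the gas phase.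

Now the two ends of the path, in the same order of levels. The calculation starts from a reaction energy of 16.8 kcal/mol in electronic energy between the minima at the two ends of the path at B3LYP-D3(BJ)/def2-SVP in the gas phase. Beside it stands a reaction energy of 17.8 kcal/mol in electronic energy between the minima at the two ends of the path at B3LYP/def2-SVP//B3LYP-D3(BJ)/def2-SVP in the gas phase. Then comes a reaction energy of 20.7 kcal/mol in electronic energy between the minima at the two ends of the path at M06-2X/def2-TZVP//B3LYP-D3(BJ)/def2-SVP in the gas phase. The list closes with a reaction energy of 23.7 kcal/mol in electronic energy between the minima at the two ends of the path at ωB97M-V/def2-TZVP//B3LYP-D3(BJ)/def2-SVP in the gas phase.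

You also asked how much the barrier differs, so let us set each single point against the optimisation level, again in the same order. For the first, set against B3LYP-D3(BJ)/def2-SVP, B3LYP/def2-SVP//B3LYP-D3(BJ)/def2-SVP raises the barrier, counted from the minimum at the reactant end of the path, by 1.9 kcal/mol, both in electronic energy in the gas phase. For the next, set against B3LYP-D3(BJ)/def2-SVP, M06-2X/def2-TZVP//B3LYP-D3(BJ)/def2-SVP raises the barrier, counted from the minimum at the reactant end of the path, by 8.2 kcal/mol, both in electronic energy in the gas phase. And for the remaining one, set against B3LYP-D3(BJ)/def2-SVP, ωB97M-V/def2-TZVP//B3LYP-D3(BJ)/def2-SVP raises the barrier, counted from the minimum at the reactant end of the path, by 9.8 kcal/mol, both in electronic energy in the gas phase.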